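`CC[C@@:3]1(c2ccc(Cl)cc2)[CH2:6][C:2](=O)[O:4]1`

On C3 of the four-membered ring of the reactant sit an ethyl group and a para-chlorophenyl group, and C3 is also bonded to the ring oxygen O4 and to the methylene carbon C6. The fourth ring atom, C2, is a carbonyl carbon whose exocyclic oxygen carries no label. The reaction as drawn is `CC[C@@:3]1(c2ccc(Cl)cc2)[CH2:6][C:2](=O)[O:4]1>>CC[C:3](c1ccc(Cl)cc1)=[O:4].O=[C:2]=[CH2:6]`. The step drawn here, read from left to right, is a [2+2] cycloreversion of a beta-lactone to a ketene and a carbonyl compound.

The reactant `CC[C@@:3]1(c2ccc(Cl)cc2)[CH2:6][C:2](=O)[O:4]1` is a single molecule whose ring runs from C3 to C6, on to C2, on to O4 and back to C3. O4 joins the carbonyl carbon C2 to C3, so the ring holds an ester linkage closed on itself. C3 is a quaternary carbon with four different substituents, and the drawing fixes its configuration. C6 bears two hydrogens and is bonded to C3 and C2. C2 bears no hydrogen. All four ring bonds take part in the reaction, and the ethyl group, the aromatic ring and the exocyclic carbonyl bond stay as drawn. Two bonds break, and they lie opposite each other in the ring: C6-C3 breaks and O4-C2 breaks. The ring thereby comes apart into two molecules, one holding C3 and O4, the other holding C6 and C2. In the aryl ketone `CC[C:3](=[O:4])c1ccc(Cl)cc1`, C3-O4 rises to a double bond, and C3, now a carbonyl carbon, bears the ethyl and para-chlorophenyl groups and is no longer a stereocentre. In the ketene `[CH2:6]=[C:2]=O`, C6-C2 rises to a double bond, and C2 bears two double bonds, one to C6 and one to its oxygen.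

B3LYP-D3(BJ)/def2-SVP, gas phase, for energies, geometries and harmonic frequencies alike; in this class one molecule passes through the saddle point, and both barriers count from the reactant at its lowest located minimum. Added here is the change in zero-point energy, the energy that a molecule's vibrations keep even at absolute zero. The barrier goes from 47.8 kcal/mol in electronic energy to 45.2 kcal/mol with zero-point energy: by -2.6 kcal/mol. 166 reactions counted for the class: a median correction of -3.0 kcal/mol, four in five between -3.5 kcal/mol and -2.6 kcal/mol. Among these reactions a correction of -3.0 kcal/mol brought the electronic barrier to the one with zero-point energy, within a margin of 0.5 kcal/mol, in at least four cases in five. For this reaction the median correction gives 44.8 kcal/mol, the computed barrier 45.2 kcal/mol: a gap of 0.4 kcal/mol, inside the margin. This step's electronic barrier is better taken from ωB97M-V/def2-TZVP, which on the same geometries gives 54.8 kcal/mol.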